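`CC(=O)[C:6]1=[CH:7][CH2:5][O:2][S@@:3](=O)[CH2:9]1`

The bonds C9-S3 and C5-O2 have to break in `CC(=O)[C:6]1=[CH:7][CH2:5][O:2][S@@:3](=O)[CH2:9]1>>CC(=O)[C:6]([CH:7]=[CH2:5])=[CH2:9].O=[S:3]=[O:2]`: what stands on each side of this step, and which bonds are new on the product side?

As drawn, from left to right, this step is a retro-hetero-Diels-Alder loss of sulfur dioxide from a sultine to a diene.

The reactant `CC(=O)[C:6]1=[CH:7][CH2:5][O:2][S@@:3](=O)[CH2:9]1` is a six-membered ring of C6, C7, C5, O2, S3 and C9, with a double bond between C6 and C7. Sulfur S3 carries O2 in the ring and a second oxygen outside it, double-bonded, and it is drawn as a stereocentre. C9 is a methylene group between S3 and C6, and C5 is a methylene group between O2 and C7. C6 carries an acetyl group, and C7 carries one hydrogen. One product is the open-chain diene `[CH2:5]=[CH:7][C:6](=[CH2:9])C(C)=O`, and the other is sulfur dioxide `O=[S:3]=[O:2]`. No pair of atoms that is unbonded in the reactant becomes bonded. In the diene, C9-C6 rises to a double bond and C7-C5 rises to a double bond, while C6-C7 drops to a single bond. C9 and C5 are its two methylene ends, and the acetyl group stands on the inner carbon C6. In sulfur dioxide, O2-S3 rises to a double bond, and S3 has no carbon partner left.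

The energies are electronic, in the gas phase; the geometries come from B3LYP-D3(BJ)/def2-SVP and stay the same at both levels; by reaction energy is meant the difference between the separate, relaxed molecules of the two sides. From B3LYP-D3(BJ)/def2-SVP to ωB97M-V/def2-TZVP this step's reaction energy goes from 20.0 kcal/mol to 14.0 kcal/mol; that is a shift of -6.0 kcal/mol. Among the 326 steps counted for this class, shifts run from -6.9 kcal/mol to -4.1 kcal/mol in eight cases of ten, with a median of -5.8 kcal/mol; this step is among those counted and lies inside that span. As to a further step of the class, take 5.8 kcal/mol off the value at B3LYP-D3(BJ)/def2-SVP, and the result estimates its reaction energy at ωB97M-V/def2-TZVP, usually to within 1.7 kcal/mol, that span's farthest reach from its median; it is the shift's spread that the margin measures: how near either level comes to the true value is another matter. Applied to this step, the rule turns 20.0 kcal/mol into 14.2 kcal/mol (less 5.8 kcal/mol); the calculation at ωB97M-V/def2-TZVP has 14.0 kcal/mol; 0.2 kcal/mol apart, inside the margin.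

How often such an estimate holds was counted on some computed cases of the class; for further cases it may hold less often.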